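We begin at the reacting atoms of `O=[C:4](O)[NH:5]/[CH:3]=[N:9]/O`. C4 carries a carbonyl oxygen and a hydroxyl group, and it sits on N5. N5 bears one hydrogen and is also joined to C3. C3 has one hydrogen and a double bond to N9, and N9 carries a hydroxyl group. On the other side of the arrow we draw `[H]/[N:5]=[CH:3]/[N:9](O)[C:4](=O)O`. There C4 keeps its carbonyl oxygen and its hydroxyl group but sits on N9, and N5 has a double bond to C3. So C4-N9 forms and N5-C4 breaks, N5-C3 rises to a double bond and C3-N9 drops to a single bond. At the transition state the reacting atoms form a ring of four atoms.

What would one expect from these structures? The forecaster pictured N9 as the nucleophilic partner and C4 as the electrophilic carbon, and it reasoned that N9 would swing toward C4. It reasoned that N5-C4 would let go only after C4 had bonded substantially to N9. The forecaster concluded that the forming bond would run ahead of the breaking bond. The path should then show an addition-like first stage and an elimination-like second stage. The forecaster argued that a four-membered ring would force poor orbital overlap, and it reasoned that the conjugation along the backbone would have to break at the transition state. Both costs should weigh on the barrier. The forecaster assumed a product somewhat less stable than the reactant, and it concluded that this would push the transition state toward the middle of the path.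

Now we turn to the calculation. The level is B3LYP-D3(BJ)/def2-SVP in the gas phase and the energies are given in electronic energy, unless something else is named; a barrier is counted from the minimum at the reactant end of the path. For the bonds, by bond order is meant the Wiberg bond order in the IAO basis.

Take the pair C4-N9 and N5-C4: 25% into the stretch of the path in which the bonds change, the electronic energy at B3LYP-D3(BJ)/def2-SVP in the gas phase stands at 30.9 kcal/mol above the minimum at the reactant end of the path; C4-N9 is 2.10 Å long (bond order 0.13), N5-C4 is 1.46 Å long (0.93).

Where does the transition state lie? The transition state comes at 46% of the stretch of the path in which the bonds change. The blind forecast that the transition state would be central holds: judged by how far the bond changes have come, the transition state is central.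

How high is that saddle point? The climb comes out as a 49.9 kcal/mol barrier in electronic energy above the minimum at the reactant end of the path at B3LYP-D3(BJ)/def2-SVP in the gas phase. Right beside it stands a 48.7 kcal/mol barrier in electronic energy above the minimum at the reactant end of the path at ωB97M-V/def2-TZVP//B3LYP-D3(BJ)/def2-SVP in the gas phase. Concerning the height, the blind forecast of 38.0 kcal/mol for the barrier in electronic energy above the minimum at the reactant end of the path at B3LYP-D3(BJ)/def2-SVP in the gas phase lies 11.9 kcal/mol under the calculated value.

Do C4-N9 and N5-C4 change one after the other, or in one movement? The blind forecast that C4-N9 would change before N5-C4 along the path does not hold: along the path C4-N9 and N5-C4 change together. C4-N9 reaches half of its change at 44% of the stretch of the path in which the bonds change, and N5-C4 reaches half of its change at 45% of that stretch. And the form of the path: the blind forecast that the path would run in two stages does not hold: the path has a single stage.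

Now the same pair, C4-N9 and N5-C4, once more: 75% into the stretch of the path in which the bonds change, the electronic energy at B3LYP-D3(BJ)/def2-SVP in the gas phase stands at 22.2 kcal/mol above the minimum at the reactant end of the path; C4-N9 is 1.45 Å long (bond order 0.91), N5-C4 is 2.49 Å long (0.02).

The point at 75% of that stretch is not the path's end: its energy stands 10.1 kcal/mol above the minimum at the product end of the path. The calculation gives a reaction energy of 12.1 kcal/mol in electronic energy between the minima at the two ends of the path at B3LYP-D3(BJ)/def2-SVP in the gas phase.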